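`C/[CH:8]=[CH:2]/OC(F)(F)F.Clc1ccc([C:3](=[O:7])[O:4][OH:10])cc1>>C[C@H:8]1[C@H:2](OC(F)(F)F)[O:10]1.Clc1ccc([C:3]([OH:7])=[O:4])cc1`

`C/[CH:8]=[CH:2]/Cl.Clc1ccc([C:3](=[O:7])[O:4][OH:10])cc1>>C[C@H:8]1[C@H:2](Cl)[O:10]1.Clc1ccc([C:3]([OH:7])=[O:4])cc1`

Read from left to right, both reactions drawn here are of one class: each is an epoxidation of an alkene by a peracid (the Prilezhaev reaction).

The single change between the two structures is the group on C2: the trifluoromethoxy member carries a trifluoromethoxy group there, bound through its oxygen atom, and the chloro member carries a chlorine atom. C2 is one of the two carbons of the alkene double bond, and the changed group stands directly on this atom, which takes up a new bond. The other alkene carbon, C8, bears a methyl group in both members. The oxidant is the same in both: para-chloroperbenzoic acid, whose chlorine atom stands on the benzene ring, remote from the peracid function. In that function C3 is double-bonded to O7 and single-bonded to O4, O4 is bonded to O10, and O10 bears H10. In both members O10 passes to the alkene: C8-O10 and C2-O10 form, and O10-O4 breaks. H10 passes from O10 to O7: O10-H10 breaks and H10-O7 forms. C8-C2 drops to a single bond, C3-O7 drops to a single bond, and O4-C3 rises to a double bond. Each member gives two products. One is an epoxide, a three-membered ring of two carbons and one oxygen, with the methyl group on one ring carbon and the changed group on the other. The second is para-chlorobenzoic acid, the same in both members.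

All barriers here come from one level, B3LYP-D3(BJ)/def2-SVP, in the gas phase; which barrier is the lower is said only for gaps over 1.0 kcal/mol; both kinds of energy are asked on one set of geometries, optimised at B3LYP-D3(BJ)/def2-SVP, with the harmonic frequencies from there; the zero of both barriers is the separated molecules; the zero-point-corrected energy is the electronic energy plus the zero-point energy of the harmonic vibrations.

The trifluoromethoxy member comes to a barrier of 11.2 kcal/mol in electronic energy, the chloro member to one of 12.9 kcal/mol; the trifluoromethoxy member's is the lower by 1.7 kcal/mol.

In the zero-point-corrected energy the calculation gives 10.9 kcal/mol for the trifluoromethoxy member and 12.6 kcal/mol for the chloro member, a gap of 1.7 kcal/mol with the trifluoromethoxy member as the lower.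

Going from electronic energy to the zero-point-corrected energy, the barrier of the trifluoromethoxy member moves by -0.3 kcal/mol, that of the chloro member by -0.3 kcal/mol; the gap, the chloro member's barrier less the trifluoromethoxy member's, stays at +1.7 kcal/mol: no move, to the tenth.

Over 551 counted pairs, made of 404 reactions of this class, a barrier's move has a median size of 0.2 kcal/mol, a gap's move one of 0.1 kcal/mol, and eight of ten gaps move by no more than 0.3 kcal/mol; the order that is called in electronic energy, in 390 pairs, stands in the zero-point-corrected energy in 380, is turned round in none and is too close to call in 10; this pair is one of those counted.

If a further pair of this class is in question, the gap in electronic energy stands for the gap in the zero-point-corrected energy, give or take 0.3 kcal/mol in eight cases of ten; the barriers themselves move at least twice as far: 0.2 kcal/mol in the median against 0.1 kcal/mol; these numbers leave aside how near the harmonic treatment comes to the truth.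

Here the gap moves by 0.0 kcal/mol and so lies within the 0.3 kcal/mol that eight of ten keep; and the order stands: the lower barrier is the trifluoromethoxy member's in electronic energy and in the zero-point-corrected energy.

How often such an estimate holds was counted on some computed cases of the class; for further cases it may hold less often.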